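Let us begin with what the two molecules carry at their reacting atoms. In `CC[C:3](C)=[N+:1]=[N-:5]` the terminal carbon C3 bears an ethyl group and a methyl group, and N1 stands between C3 and the end nitrogen N5. In `FC(F)[C:7]#[CH:8]` the carbon C7 bears a difluoromethyl group, and its partner in the triple bond, C8, bears only a hydrogen.

Whichever way these two approach, C3 and N5 each take up one alkyne carbon, and the question on the board is which one. One option is `CC[C:3](C)=[N+:1]=[N-:5].FC(F)[C:7]#[CH:8]>>CC[C@:3]1(C)[N:1]=[N:5][CH:8]=[C:7]1C(F)F`. Here C3 meets the substituted C7, N5 meets C8, and the new bonds C3-C7 and N5-C8 close the ring of `CC[C@]1(C)N=NC=C1C(F)F`. We call this the substituted carbon at carbon path. The other option is `CC[C:3](C)=[N+:1]=[N-:5].FC(F)[C:7]#[CH:8]>>CC[C@@:3]1(C)[N:1]=[N:5][C:7](C(F)F)=[CH:8]1`. Here the partners swap: C3 meets C8, N5 meets C7, and the new bonds C3-C8 and N5-C7 close the ring of `CC[C@:3]1(C)[CH:8]=[C:7](C(F)F)[N:5]=[N:1]1`. This one is the substituted carbon at nitrogen path. Both products hold a ring of five atoms, with a double bond between N1 and N5 and another between C7 and C8. In the one ring the difluoromethyl group stands next to C3, in the other next to N5.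

What would one guess from these drawings alone? The forecaster reasoned that C3 would be the nucleophilic end of the dipole. It reasoned that the difluoromethyl group should polarize the accepting orbital of the alkyne toward C8, the position a nucleophile should attack. The forecaster argued that the substituted C3 should meet the bare C8 more easily than the substituted C7. The forecaster expected that the substituted carbon at nitrogen path would have the lower barrier.

The level is ωB97M-V/def2-TZVP//B3LYP-D3(BJ)/def2-SVP in the gas phase, the energies are given in electronic energy and a barrier is counted from the separated molecules, unless something else is named. On the fork itself, the blind forecast that the substituted carbon at nitrogen path would have the lower barrier does not hold: the barrier in electronic energy above the separated molecules at ωB97M-V/def2-TZVP//B3LYP-D3(BJ)/def2-SVP in the gas phase on the substituted carbon at nitrogen path, 8.0 kcal/mol, and that on the substituted carbon at carbon path, 7.9 kcal/mol, are about the same.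

Now we walk up to each saddle point. At each transition state the reacting atoms form a ring of five atoms. The optimised structure on one side has 2.36 Å for C3-C7 and 2.29 Å for N5-C8 at the transition state of the substituted carbon at carbon path. On the other side we find 2.24 Å for C3-C8 and 2.40 Å for N5-C7 at the transition state of the substituted carbon at nitrogen path.

Setting the two barriers side by side, the barrier in electronic energy above the separated molecules at ωB97M-V/def2-TZVP//B3LYP-D3(BJ)/def2-SVP in the gas phase of the substituted carbon at carbon path and that of the substituted carbon at nitrogen path lie 0.1 kcal/mol apart, which counts as about the same. The substituted carbon at carbon path and the substituted carbon at nitrogen path lie too close to name a winner.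

We can still ask what each saddle point looks like from the inside. By bond order is meant the Wiberg bond order in the IAO basis, by charge the IAO charge, at B3LYP-D3(BJ)/def2-SVP. With those terms on the board, C3-C7 and N5-C8 are about equally far along at the transition state of the substituted carbon at carbon path. How far along do the two saddle points stand on the whole? The transition state is early in both paths.

Now the outer atoms of the three-atom chain: the two paths are about the same in the charge on C3 and the charge on N5, all at the transition state. The atoms of the former triple bond come next. One path has C7 with a charge of -0.14 e at the transition state of the substituted carbon at carbon path and C8 with a charge of -0.20 e. The other has C8 with a charge of -0.21 e at the transition state of the substituted carbon at nitrogen path and C7 with a charge of -0.11 e.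

At the product side of the board, the reaction energy in electronic energy between the separate, relaxed molecules of the two sides at ωB97M-V/def2-TZVP//B3LYP-D3(BJ)/def2-SVP in the gas phase on the substituted carbon at nitrogen path, -64.1 kcal/mol, and that on the substituted carbon at carbon path, -64.8 kcal/mol, are about the same. Finally, the barrier in electronic energy above the separated molecules at B3LYP-D3(BJ)/def2-SVP in the gas phase on the substituted carbon at nitrogen path, 5.2 kcal/mol, is higher than that on the substituted carbon at carbon path, 3.6 kcal/mol.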